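`C[O:9][CH:1](N)[C:2](C)(O)[C:6](N)=O`

C1 carries three groups besides C2: the methoxy oxygen O9, an amino group and a hydrogen. Its neighbour C2 carries a methyl group, a hydroxyl group and C6, the carbon of a carboxamide group. The step is drawn as `C[O:9][CH:1](N)[C:2](C)(O)[C:6](N)=O>>C[O:9][C:2](C)(O)[CH:1](N)[C:6](N)=O`. On the right-hand side O9 stands on C2 and C6 stands on C1, so the two substituents have exchanged places on adjacent carbons, and C1 and C2 stay joined. C1-C6 forms and C2-O9 forms; C2-C6 breaks and C1-O9 breaks. The reacting atoms form a ring of four atoms at the transition state.

From these structures the forecaster expected O9 to lead the exchange. The amino group on C1 would stabilise positive character there as O9 departed. The hydroxyl group on C2 would do the same for C2 as C6 departed. The forecaster reasoned that the methoxy oxygen would bridge both carbons more willingly than a carbon bearing an amide group. C2-O9 was expected to begin forming while C1-O9 loosened, and only then would C6 slide from C2 to C1. The forecaster concluded that the path would run in two stages through a single transition state. It judged that this transition state would be central, since both migrations would stand midway when the energy peaked. The barrier was expected to reflect the amino and hydroxyl stabilisation with no external help.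

By bond order is meant the Wiberg bond order in the IAO basis. For the energies along the path, barriers are counted from the minimum at the reactant end of the path; unless something else is named they are given in electronic energy, in the gas phase, at B3LYP-D3(BJ)/def2-SVP. The bonds to watch on the way are C1-O9 and C2-C6: at 25% of the stretch of the path in which the bonds change the electronic energy at B3LYP-D3(BJ)/def2-SVP in the gas phase is 58.2 kcal/mol above the minimum at the reactant end of the path, with C1-C6 at 2.44 Å (bond order 0.04), C2-O9 at 2.46 Å (0.02), C2-C6 at 1.98 Å (0.62), C1-O9 at 1.97 Å (0.54).

Where does the transition state lie? The transition state lies at 48% of the stretch of the path in which the bonds change. The blind forecast that the transition state would be central holds: the four forming and breaking bonds have made 50% of their change in bond order at the transition state, on average: by that measure (under 40% early, over 60% late) it is central; where it lies on the way, in per cent of the stretch, is another measure.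

How high is the barrier? The calculation gives a 91.8 kcal/mol barrier in electronic energy above the minimum at the reactant end of the path at ωB97M-V/def2-TZVP//B3LYP-D3(BJ)/def2-SVP in the gas phase. The climb along the path itself comes out as an 82.8 kcal/mol barrier in electronic energy above the minimum at the reactant end of the path at B3LYP-D3(BJ)/def2-SVP in the gas phase. The blind forecast of 52.0 kcal/mol for the barrier in electronic energy above the minimum at the reactant end of the path at B3LYP-D3(BJ)/def2-SVP in the gas phase lies 30.8 kcal/mol under the calculated value.

Do the bonds change together or one after the other? Along the path C1-O9 changes before C2-O9, and along the path C2-C6 changes before C2-O9. The blind forecast that C2-O9 would change before C1-C6 along the path has the numbers leaning against it: they put C1-C6 ahead, though not by enough on every measure for a firm call. For the shape of the path, the forecast that the path would run in two stages does not hold: along the path the bonds change in one stage.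

C1-C6 and C2-O9 are the bonds to watch next: at 74% of the stretch of the path in which the bonds change the electronic energy at B3LYP-D3(BJ)/def2-SVP in the gas phase is 54.5 kcal/mol above the minimum at the reactant end of the path, with C1-C6 at 1.89 Å (bond order 0.69), C2-O9 at 2.00 Å (0.54), C2-C6 at 2.47 Å (0.03), C1-O9 at 2.44 Å (0.02). At 74% of that stretch the path is not yet at its end: the energy there lies 55.1 kcal/mol above the minimum at the product end of the path. The step has a reaction energy in electronic energy between the minima at the two ends of the path at B3LYP-D3(BJ)/def2-SVP in the gas phase that comes to -0.6 kcal/mol.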